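`O=[C:1]([N:3]=[N+:9]=[N-:8])[C:5]1(c2ccccn2)CC1`

What sits on the carbonyl carbon C1? You find an oxygen, the azide chain through N3, and the ring carbon C5. That chain runs N3, N9, N8, with a formal plus charge on N9 and a formal minus charge on N8. C5 is a member of a three-membered ring, and it also carries a pyridine ring, bound through the carbon next to the ring nitrogen. Here is the step as drawn: `O=[C:1]([N:3]=[N+:9]=[N-:8])[C:5]1(c2ccccn2)CC1>>[N:8]#[N:9].O=[C:1]=[N:3][C:5]1(c2ccccn2)CC1`.

As drawn, from left to right, this step is a Curtius rearrangement.

What has to change between the two sides? Compare them atom by atom. C5-C1 breaks and C5-N3 forms, so C5 ends up on nitrogen. N3-N9 breaks as well, and that releases the nitrogen molecule, in which N9-N8 is a triple bond. C1-N3 rises to a double bond. Count them: two bonds break, one forms. The three-membered ring and the pyridine ring stay on C5 on both sides.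

The saddle point and the minima on both sides were optimised at B3LYP-D3(BJ)/def2-SVP, and every other level you meet here is a single point on those geometries. So you have three open questions. How high is the barrier at the level of the geometry? What do the other levels give for this same saddle point? And what does the whole step come to?

What follows is electronic energy at B3LYP-D3(BJ)/def2-SVP in the gas phase wherever nothing else is named, with each barrier counted from the reactant at its lowest located minimum.

Start with the level that found the structures, where the step costs a barrier of 38.6 kcal/mol in electronic energy above the reactant at its lowest located minimum at B3LYP-D3(BJ)/def2-SVP in the gas phase. What about the next level, which keeps the basis set? There you have a barrier of 38.4 kcal/mol in electronic energy above the reactant at its lowest located minimum at B3LYP/def2-SVP//B3LYP-D3(BJ)/def2-SVP in the gas phase. Then the basis set changes too, and the third level shows a barrier of 37.4 kcal/mol in electronic energy above the reactant at its lowest located minimum at PBE0-D3(BJ)/def2-TZVP//B3LYP-D3(BJ)/def2-SVP in the gas phase. The fourth level uses the basis set of the third, and the calculation there arrives at a barrier of 29.7 kcal/mol in electronic energy above the reactant at its lowest located minimum at ωB97M-V/def2-TZVP//B3LYP-D3(BJ)/def2-SVP in the gas phase.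

Now the whole step, from one side of the arrow to the other. The level of the geometry has a -42.4 kcal/mol reaction energy in electronic energy between the separate, relaxed molecules of the two sides at B3LYP-D3(BJ)/def2-SVP in the gas phase. The second level has a -45.7 kcal/mol reaction energy in electronic energy between the separate, relaxed molecules of the two sides at B3LYP/def2-SVP//B3LYP-D3(BJ)/def2-SVP in the gas phase. For the third, you read a -42.2 kcal/mol reaction energy in electronic energy between the separate, relaxed molecules of the two sides at PBE0-D3(BJ)/def2-TZVP//B3LYP-D3(BJ)/def2-SVP in the gas phase. The fourth closes the series with a -51.6 kcal/mol reaction energy in electronic energy between the separate, relaxed molecules of the two sides at ωB97M-V/def2-TZVP//B3LYP-D3(BJ)/def2-SVP in the gas phase.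

What remains is to set each barrier against the level of the geometry, in the same order. Take the second level: going from B3LYP-D3(BJ)/def2-SVP to B3LYP/def2-SVP//B3LYP-D3(BJ)/def2-SVP, in electronic energy in the gas phase, moves the barrier, counted from the reactant at its lowest located minimum, by 0.3 kcal/mol, which counts as about the same. Now the third: going from B3LYP-D3(BJ)/def2-SVP to PBE0-D3(BJ)/def2-TZVP//B3LYP-D3(BJ)/def2-SVP, in electronic energy in the gas phase, lowers the barrier, counted from the reactant at its lowest located minimum, by 1.2 kcal/mol. And for the fourth, going from B3LYP-D3(BJ)/def2-SVP to ωB97M-V/def2-TZVP//B3LYP-D3(BJ)/def2-SVP, in electronic energy in the gas phase, lowers the barrier, counted from the reactant at its lowest located minimum, by 9.0 kcal/mol.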